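In `C/[CH:9]=[N+:3](/C)[O-:2].c1cc(C[C:5]#[CH:8])co1>>C[C@H:9]1[N:3](C)[O:2][C:5](Cc2ccoc2)=[CH:8]1`, the groups at the reacting atoms can be read directly from the drawing. C9 carries a methyl group and a hydrogen, N3 carries another methyl group, and O2 carries a formal negative charge beside the formal positive charge on N3. This molecule is a nitrone, with C9 doubly bonded to N3. The other molecule is a terminal alkyne: C8 bears a hydrogen, and C5 bears a methylene group that links the triple bond to a furan ring, at a ring carbon with no bond to the ring oxygen. Two bonds form. The new C9-C8 bond joins the carbon end of the nitrone to the terminal carbon of the alkyne, and the new O2-C5 bond joins the oxygen end of the nitrone to the substituted carbon of the alkyne. In the same step C9-N3 drops to a single bond, and C8-C5 goes from a triple to a double bond. The product holds a new five-membered ring of C9, N3, O2, C5 and C8, in which N3 and O2 are formally neutral and C9 is a stereocentre.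

We have computed 55 reactions of this reaction's class ourselves and counted them into a card (the numbers of one class's reactions, counted together); as drawn, each of them is a 1,3-dipolar cycloaddition of a nitrone to an alkyne; all of them pair a nitrone with a terminal alkyne; where a reaction has more than one path, the card counts the one that bonds the substituted carbon of the alkyne to the oxygen end of the dipole. All energies here are electronic, at ωB97M-V/def2-TZVP//B3LYP-D3(BJ)/def2-SVP in the gas phase, and a barrier is measured from the separated molecules. 10.6 kcal/mol is the card's median barrier, and 8.0 kcal/mol to 12.7 kcal/mol holds eight of ten of its barriers. Tried on its own members, each left out in turn, the median of the others misses the calculated barrier by 1.5 kcal/mol on the mean; 67% of these estimates lie within two kcal/mol. Estimated from the other members alone, this reaction's barrier is 10.5 kcal/mol. Computed for this reaction itself, the barrier is 13.3 kcal/mol. Of the card's barriers eight in ten fill a range, and this one lies over its upper end. The estimate missed by 2.8 kcal/mol, too low; that is larger than the card's mean error of 1.5 kcal/mol. At the saddle point, the card has C9-C8 between 2.13 Å and 2.20 Å in eight of ten reactions and estimates 2.16 Å; calculated: 2.16 Å; the card has O2-C5 between 2.07 Å and 2.24 Å in eight of ten reactions and estimates 2.16 Å; calculated: 2.19 Å.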